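`C[C@H:8]1[CH:9]=[C:3](F)[CH2:7][S:4]1(=O)=O>>C/[CH:8]=[CH:9]\[C:3](F)=[CH2:7].O=[S:4]=O`

`C[C@@H:8]1[CH:9]=[C:3](c2ccc(C#N)cc2)[CH2:7][S:4]1(=O)=O>>C/[CH:8]=[CH:9]\[C:3](c1ccc(C#N)cc1)=[CH2:7].O=[S:4]=O`

The two reactions drawn here belong to one class: read from left to right, each is a cheletropic loss of sulfur dioxide from a 3-sulfolene to a diene.

The change to keep straight is the group on C3: the fluoro member has a fluorine atom there, and the 4-cyanophenyl member has a benzene ring with a cyano group para to its point of attachment. Each reactant is a five-membered ring of S4, C8, C9, C3 and C7. S4 is a sulfone sulfur with two doubly bonded oxygens. C8 has a methyl group and one hydrogen, C7 is a ring methylene, and C9 and C3 share the ring double bond. The labels are the same in both members, so one account covers the two reactions. C8-S4 and C7-S4 break, and no new bond joins two separate atoms. Along the carbon chain, C8-C9 rises to a double bond, C3-C7 rises to a double bond, and C9-C3 drops to a single bond. C3 is at neither end of a breaking bond. It is bonded to C7, an atom that loses its bond to S4, so the changed group sits next to a reacting atom. C8 is further off, with C9 between it and C3. Each reaction gives two products: sulfur dioxide, made of S4 and its two oxygens, and an open-chain diene running C7, C3, C9, C8, with the methyl group on C8 and the member's group on C3.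

For either member a barrier is the height above the reactant at its lowest located minimum; gaps of 1.0 kcal/mol or less are left uncalled; the kind of energy and the medium stay the same throughout: electronic energy, in the gas phase; each structure is the one optimised at B3LYP-D3(BJ)/def2-SVP, whatever the level of its energy.

The fluoro member's barrier stands at 34.1 kcal/mol and the 4-cyanophenyl member's at 35.8 kcal/mol at M06-2X/def2-TZVP; between the two lies a gap of 1.7 kcal/mol, the fluoro member being the lower.

At ωB97M-V/def2-TZVP one finds a barrier of 36.2 kcal/mol for the fluoro member and of 37.8 kcal/mol for the 4-cyanophenyl member; the gap is 1.6 kcal/mol, and the lower barrier is the fluoro member's.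

The fluoro member's barrier moves by +2.1 kcal/mol from M06-2X/def2-TZVP to ωB97M-V/def2-TZVP, the 4-cyanophenyl member's by +2.0 kcal/mol: the gap (the 4-cyanophenyl member's barrier less the fluoro member's) goes from +1.7 kcal/mol to +1.6 kcal/mol and so moves by 0.1 kcal/mol.

Among 397 counted pairs that 293 reactions of the class form, a single barrier moves by a median of 2.1 kcal/mol, the gap of a pair by a median of 0.2 kcal/mol, signs left aside; eight of ten gaps keep within 0.4 kcal/mol; counted over the 240 pairs whose gap is called at M06-2X/def2-TZVP: the same order at ωB97M-V/def2-TZVP in 227, the other order in none, too close to call in 13; the count holds this pair too.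

As for a further pair of this class, the estimate of the gap at ωB97M-V/def2-TZVP is the gap at M06-2X/def2-TZVP, to within 0.4 kcal/mol in eight cases of ten; the barriers themselves move at least twice as far: 2.1 kcal/mol in the median against 0.2 kcal/mol; none of these numbers says how accurate either level is.

This pair's own move of the gap, 0.1 kcal/mol, lies within the 0.4 kcal/mol of eight in ten; the pair's order holds: the fluoro member has the lower barrier at M06-2X/def2-TZVP and at ωB97M-V/def2-TZVP.

How often such an estimate holds was counted on some computed cases of the class; for further cases it may hold less often.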